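On seeing the structures, the forecaster pictured the two carbon-hydrogen bonds stretching toward a common point above the ring while a new bond closed between the two hydrogens.

The ring of `COC(=O)c1ccc([C@@H:7]2[CH:4]=[CH:3][CH2:9]O2)cc1` holds four carbons and one oxygen. C7 and C9 flank that oxygen, and C3 and C4 are joined by the double bond on the other side of the ring. C7 carries H7 and the aryl ring with its ester group; C9 carries H9 and one further hydrogen. H7 and H9 leave as one molecule, and the ring ends as the furan of `COC(=O)c1ccc(-c2ccco2)cc1`. As drawn, from left to right, this step is a loss of dihydrogen from a five-membered ring (a 1,4-elimination across the ring).

What would that cost? The forecaster reasoned that two strong carbon-hydrogen bonds must be largely broken before the new contact between the hydrogens became bonding. It thought the hydrogens would have to travel from opposite ends of the ring. The forecaster argued that the aryl ring on C7 would spread the developing electron deficiency toward the ester group, but it was mistaken about the ester, which is an electron acceptor and would destabilise such a deficiency. It expected the ring oxygen to ease both stretches. The forecaster concluded that the barrier should lie a little below that of the parent ring without the aryl group.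

And the transition state? The forecaster judged that it would be central, with the bond between the hydrogens and the two carbon-hydrogen bonds each midway through their change. It guessed one length for H7-H9 and one for H7-C7 to suit.

How high is the climb? For the energies, energies are given in electronic energy at PBE0-D3(BJ)/def2-SVP//B3LYP-D3(BJ)/def2-SVP in the gas phase, unless something else is named, and a barrier is counted from the minimum at the reactant end of the path. The step as a whole comes to a 9.0 kcal/mol reaction energy in electronic energy between the minima at the two ends of the path at PBE0-D3(BJ)/def2-SVP//B3LYP-D3(BJ)/def2-SVP in the gas phase. In the calculation the step has a barrier of 47.2 kcal/mol in electronic energy above the minimum at the reactant end of the path at PBE0-D3(BJ)/def2-SVP//B3LYP-D3(BJ)/def2-SVP in the gas phase. The blind forecast of 54.0 kcal/mol for the barrier in electronic energy above the minimum at the reactant end of the path at PBE0-D3(BJ)/def2-SVP//B3LYP-D3(BJ)/def2-SVP in the gas phase came out 6.8 kcal/mol too high.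

How far do the atoms move on the way up? The path starts with an H7-C7 distance of 1.11 Å at the reactant end of the path and a C9-H9 distance of 1.11 Å. The optimised transition state has an H7-C7 distance of 1.52 Å at the transition state; the forecast of 1.55 Å for H7-C7 came out 0.03 Å too long, which counts as a hit. C9-H9 at the transition state, 1.46 Å, is shorter than H7-C7, 1.52 Å. The remaining distance belongs to the new bond between the hydrogens: the same structure has an H7-H9 distance of 1.07 Å at the transition state; the forecast of 1.05 Å for H7-H9 came out 0.02 Å too short, which counts as a hit. Dihydrogen itself comes with an H7-H9 distance of 0.76 Å at the product end of the path.

What of the bonds themselves? Here by bond order is meant the Wiberg bond order in the IAO basis, by charge the IAO charge, at B3LYP-D3(BJ)/def2-SVP. The bond order of H7-C7 at the transition state, 0.45, and that of C9-H9, 0.49, are about the same, and the new bond shows a bond order of 0.40 for H7-H9 at the transition state. Within the ring the transition state has a bond order of 1.20 for C7-C4, a bond order of 1.22 for C3-C9 and a bond order of 1.66 for C4-C3.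

Each leaving hydrogen also has a charge to follow. The path starts with a charge of 0.13 e on H7 at the reactant end of the path and a charge of 0.13 e on H9. The transition state has a charge of 0.00 e on H7 at the transition state and a charge of 0.02 e on H9.

What motion carries the molecule across the saddle point? The saddle point has a single imaginary frequency of 1626i cm-1. H7-H9 makes up 54% of the stretching of the three forming and breaking bonds in the imaginary mode, and H7-C7 makes up 22% of the stretching of the three forming and breaking bonds in the imaginary mode. In the same mode, C9-H9 makes up 25% of the stretching of the three forming and breaking bonds in the imaginary mode.

How far along is the step at that point? H7-C7 has made 51% of its change in bond order at the transition state, and C9-H9 has made 47% of its change in bond order. H7-H9 has made 40% of its change in bond order. Along the path the bonds change in one stage, and along the path H7-C7 and C9-H9 change together. The structure has a synchronicity of 0.94 at the transition state. On average the three forming and breaking bonds stand at 46% of their change in bond order at the transition state. The blind forecast that the transition state would be central holds: the transition state is central.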